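In `COC[N+:1]([B-:7](F)(F)[CH2:5][CH:9]=[CH2:4])=[CH2:2]>>COC[N:1]([B:7](F)F)[CH2:2][CH2:4][CH:9]=[CH2:5]`, the bond to be made is C4-C2 and the bond to be broken is C5-B7. As drawn, from left to right, this step is a transfer of the allyl group from boron to the imine carbon within the adduct of an allylborane with an imine, over a ring of six, giving an aminoborane. The adduct carries two formal charges on neighbouring atoms, plus on N1 and minus on B7. N1 holds the methoxymethyl group, B7 and, through a double bond, the methylene carbon C2. B7 bears two fluorines and the allyl group, attached through its methylene carbon C5. Along that group, C5 is singly bonded to C9, and C9 is doubly bonded to the terminal methylene carbon C4. In the same step C4-C9 drops to a single bond, C9-C5 rises to a double bond, and N1-C2 drops to a single bond. At the saddle point the reacting atoms form a ring of six atoms, in a boat. The product `[CH2:5]=[CH:9][CH2:4][CH2:2][N:1](COC)[B:7](F)F` carries no formal charges. Its allyl unit is attached to C2 through C4, C5 is now a terminal methylene carbon, and B7, with two fluorines and N1, has three neighbours. Both barriers count from the reactant at its lowest located minimum, at B3LYP-D3(BJ)/def2-SVP, with geometries and harmonic frequencies of that level, as an ideal gas at 298.15 K and 1 atm; in this class one molecule passes through the saddle point. Three terms lead from the electronic barrier to the free energy of activation: zero-point energy, thermal enthalpy, and minus the temperature times the entropy, each as a change. In electronic energy the barrier is 11.2 kcal/mol, in free energy 12.9 kcal/mol: this step's correction comes to +1.7 kcal/mol. The corrections of 192 counted steps of the class have a median of +1.6 kcal/mol; four fifths lie from +1.0 kcal/mol to +2.4 kcal/mol; the step told here lies inside that range. The class's lesson for a further step: electronic barrier plus 1.6 kcal/mol for the barrier in free energy; a margin of 0.8 kcal/mol covered at least four in five counted steps. On this step the rule predicts 12.8 kcal/mol, the calculation finds 12.9 kcal/mol, 0.1 kcal/mol away, inside the margin.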